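`[CH:9]#[N+:6][CH2-:4].COC(OC)[CH:5]=[C:1](C)C`

The bonds to be made are C9-C1 and C4-C5 in `[CH:9]#[N+:6][CH2-:4].COC(OC)[CH:5]=[C:1](C)C>>COC(OC)[C@@H:5]1[CH2:4][N:6]=[CH:9][C:1]1(C)C`. The drawing shows no bond that breaks outright, and C1-C5 drops to a single bond. In the nitrile ylide `[CH:9]#[N+:6][CH2-:4]`, C9 is a terminal carbon with one hydrogen, C4 is a methylene end with the formal negative charge, and N6 between them carries the formal positive charge. The alkene `COC(OC)[CH:5]=[C:1](C)C` has two unlike ends: C1 carries two methyl groups, whereas C5 carries one hydrogen and the dimethoxymethyl group. C9-C1 joins the terminus C9 to the carbon with the two methyl groups, so this carbon ends up with four carbon neighbours. C4-C5 joins the methylene end to the carbon that holds the dimethoxymethyl group. The product `COC(OC)[C@@H:5]1[CH2:4][N:6]=[CH:9][C:1]1(C)C` holds a five-membered ring with one nitrogen atom in it. Read around that ring, the atoms run C5, C4, N6, C9, C1 and back to C5. In the product, N6 is bonded to C4 by a single bond and to C9 by a double bond, and both formal charges of the nitrile ylide are absent. C5 is drawn there as a stereocentre.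

The step drawn here, read from left to right, is a 1,3-dipolar cycloaddition of a nitrile ylide to an alkene.

For all that comes, energies are given in electronic energy at B3LYP-D3(BJ)/def2-SVP in the gas phase and a barrier is counted from the complex of the two partners, unless something else is named. Likewise, by bond order is meant the Wiberg bond order in the IAO basis, by charge the IAO charge. The path runs in one stage.

Where on this path does the transition state lie? The transition state is reached at 31% of the stretch of the path in which the bonds change. The atoms to look at there are the two pairs C9, C1 and C4, C5. 31% into the stretch of the path in which the bonds change, the electronic energy at B3LYP-D3(BJ)/def2-SVP in the gas phase stands at 11.4 kcal/mol above the complex of the two partners; C9-C1 is 2.40 Å long (bond order 0.24), C4-C5 is 2.47 Å long (0.24).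

How high is the barrier that the two partners have to cross? The climb comes out as an 11.4 kcal/mol barrier in electronic energy above the complex of the two partners at B3LYP-D3(BJ)/def2-SVP in the gas phase. Beside it stands a 12.9 kcal/mol barrier in electronic energy above the complex of the two partners at ωB97M-V/def2-TZVP//B3LYP-D3(BJ)/def2-SVP in the gas phase.

How far have the bond changes come at this saddle point? Judged by how far the bond changes have come at the transition state, 24% on average (under 40% early, over 60% late), the transition state is early; the per cent of the stretch says where it lies on the way, which is another measure.

The bonds to read next are again C9-C1 and C4-C5, now at a point close to the end of the stretch. 96% into the stretch of the path in which the bonds change, the electronic energy at B3LYP-D3(BJ)/def2-SVP in the gas phase stands at 46.6 kcal/mol below the complex of the two partners; C9-C1 is 1.68 Å long (bond order 0.91), C4-C5 is 1.77 Å long (0.91). The point at 96% of that stretch is not the path's end: its energy stands 17.0 kcal/mol above the minimum at the product end of the path. The calculation gives a reaction energy that comes to -63.6 kcal/mol in electronic energy between the minima at the two ends of the path at B3LYP-D3(BJ)/def2-SVP in the gas phase. On the same geometries the more reliable ωB97M-V/def2-TZVP gives this step a reaction energy of -71.6 kcal/mol.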